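`CC(C)(C)c1c[c:5](=[O:3])[nH:4]o1.[OH2:2]`

Today you have four bonds to watch: H4-O2 and O3-H2 have to be made, H4-N4 and O2-H2 have to be broken, and all four stand in the reaction as drawn, `CC(C)(C)c1c[c:5](=[O:3])[nH:4]o1.[OH2:2]>>CC(C)(C)c1c[c:5]([OH:3])[n:4]o1.[OH2:2]`.

Start on the left of the arrow. The ring has five atoms, with a tert-butyl group on the ring carbon next to the ring oxygen. C5 carries O3 as a carbonyl oxygen. N4 stands between C5 and the ring oxygen, and it carries H4. The partner is one water molecule, with H2 on O2.

Now read the right side. The former H2 stands on O3, N4 carries no hydrogen, and the former H4 stands on O2. The water molecule has handed on one hydrogen and taken up another, so you see water on both sides of the arrow. The ring keeps its five atoms. In the same step C5-O3 drops to a single bond, and C5-N4 gains double-bond character.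

As drawn, from left to right, this step is a tautomerisation by a 1,3-proton shift over one relay molecule.

You need two conventions for the walk along the path. Energies are given in electronic energy at B3LYP-D3(BJ)/ma-def2-SVP (with p functions on hydrogen) in a conductor-like polarizable continuum model of water, unless something else is named, and a barrier is counted from the complex of the two partners; the geometries were optimised in that medium too. Also, by bond order is meant the Wiberg bond order in the IAO basis. The path runs in one stage.

Where does the transition state lie? 44% of the stretch of the path in which the bonds change lies before the transition state. Look at H4 and H2 at that spot, each between its old partner and its new one. In the calculation, the point at 44% of the stretch of the path in which the bonds change has an electronic energy at B3LYP-D3(BJ)/ma-def2-SVP (with p functions on hydrogen) in a conductor-like polarizable continuum model of water of 15.9 kcal/mol above the complex of the two partners, with 1.16 Å for H4-O2 (bond order 0.47), 1.43 Å for O3-H2 (0.28), 1.35 Å for H4-N4 (0.41), 1.09 Å for O2-H2 (0.58).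

How high is the climb? The calculation gives a barrier of 15.9 kcal/mol in electronic energy above the complex of the two partners at B3LYP-D3(BJ)/ma-def2-SVP (with p functions on hydrogen) in a conductor-like polarizable continuum model of water. Beside it stands a barrier of 16.4 kcal/mol in electronic energy above the complex of the two partners at ωB97M-V/def2-TZVP//B3LYP-D3(BJ)/ma-def2-SVP (with p functions on hydrogen) in a conductor-like polarizable continuum model of water.

How far have the four bonds come at the transition state? Early or late is judged here by the bond orders: on average the four forming and breaking bonds have come 43% of their way at the transition state (early under 40%, late over 60%), which makes it central; the place on the way, in per cent of the stretch, is a second measure.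

Now take the bonds in pairs. Do O3-H2 and O2-H2, the two bonds at H2, change together or one after the other? Along the path O3-H2 and O2-H2 change together.

And how do the two bonds at H4 stand to each other at the transition state? H4-O2 and H4-N4 are about equally far along at the transition state.

Which of the two new bonds has come further there? At the transition state, H4-O2 is further along than O3-H2.

Now move on along the path, and look once more at H2 between O2 and O3 and at H4 between N4 and O2. Further on, the point at 98% of the stretch of the path in which the bonds change has an electronic energy at B3LYP-D3(BJ)/ma-def2-SVP (with p functions on hydrogen) in a conductor-like polarizable continuum model of water of 1.8 kcal/mol above the complex of the two partners, with 0.99 Å for H4-O2 (bond order 0.74), 1.00 Å for O3-H2 (0.71), 1.76 Å for H4-N4 (0.13), 1.69 Å for O2-H2 (0.15). The step as a whole comes out with a 0.6 kcal/mol reaction energy in electronic energy between the minima at the two ends of the path at B3LYP-D3(BJ)/ma-def2-SVP (with p functions on hydrogen) in a conductor-like polarizable continuum model of water.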